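`COC(=O)C[N+:9]([CH-:5][CH:8]=[CH2:1])=[CH2:2]`

Groups at the reacting atoms, straight off the drawing: C2 is an unsubstituted methylene end double-bonded to N9, C1 is the methylene end of a vinyl group, and N9 also carries a methylene arm ending in a methyl ester group. The step as drawn: `COC(=O)C[N+:9]([CH-:5][CH:8]=[CH2:1])=[CH2:2]>>COC(=O)C[N:9]1[CH:5]=[CH:8][CH2:1][CH2:2]1`. As drawn, from left to right, this step is a 1,5-electrocyclisation of a C-vinyl azomethine ylide.

Reading the reactant: the atoms C2, N9, C5, C8 and C1 make an open chain of five. N9 bears the formal plus charge. C5, with one hydrogen, bears the formal minus charge and links N9 to the vinyl group at C8. Now the changes. C2-C1 forms, joining the two methylene ends of that chain. C8-C1 drops to a single bond. N9-C2 drops to a single bond. C5-C8 rises to a double bond. The product is a neutral five-membered ring containing one nitrogen, with N9 bonded directly to the alkene carbon C5.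

The level is B3LYP-D3(BJ)/def2-SVP throughout, and the kind of energy is electronic; the zero of every barrier is the reactant at its lowest located minimum; the structures are the gas-phase ones throughout, and a solvent model is laid on them in single-point calculations. This step's barrier is 11.6 kcal/mol in a conductor-like polarizable continuum model of acetonitrile and 11.3 kcal/mol in the SMD (solvation model based on density) continuum model of acetonitrile, a shift of -0.3 kcal/mol with the change of model. With 169 steps of this class counted, eight of ten shifts lie from -0.6 kcal/mol to -0.3 kcal/mol, around a median of -0.5 kcal/mol; this step, itself counted, lies at the upper edge of that span. When a further step of the class is taken up, take 0.5 kcal/mol off its barrier in the conductor-like model of acetonitrile to estimate the one in the SMD model of acetonitrile; that estimate has a margin of 0.2 kcal/mol, the span's greatest distance from the median; that margin is on the change of model alone. With this step's own numbers the rule reads 11.6 kcal/mol less 0.5 kcal/mol, or 11.1 kcal/mol, beside 11.3 kcal/mol computed in the SMD model of acetonitrile, a distance of 0.2 kcal/mol, inside the margin; with nothing taken off the gap would be 0.3 kcal/mol.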